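I start with the two molecules as drawn. The diene is `F[C:5]([CH:4]=[CH2:9])=[CH2:2]`. Its four carbons run C2, C5, C4, C9. Both ends, C2 and C9, are methylene carbons. The fluorine sits on C5, one of the two inner carbons, next to C2. C4 carries only a hydrogen.

The partner is `CO[C:1]1=[CH:6]CCC1=O`. It is a five-membered ring with a ketone in it. The double bond is C6-C1. C1 carries the methoxy group and is joined directly to the carbonyl carbon. C6 carries a hydrogen and is joined to a ring methylene.

Now I pair the ends. The product is `CO[C@:1]12C(=O)CC[C@H:6]1[CH2:9][CH:4]=[C:5](F)[CH2:2]2`. There C9 is joined to C6 and C2 is joined to C1. So two bonds form: C9-C6 forms, and C2-C1 forms. I commit to that pairing and move inward. C9-C4 drops to a single bond. C5-C2 drops to a single bond. C6-C1 drops to a single bond. C4-C5 rises to a double bond, and the fluorine stays on C5, now on the new alkene. A cyclohexene has been fused onto the cyclopentanone along C1 and C6. C1 ends up with four non-hydrogen neighbours: the methoxy oxygen, the carbonyl carbon, C6 and C2.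

At the saddle point the reacting atoms form a ring of six, and the approach located is the exo one. Saddle point and minima were optimised at B3LYP-D3(BJ)/def2-SVP, and the remaining levels are single points on those structures.

What do I still want? How high is the barrier at the geometry's own level? What does each of the other levels make of it? For that I need a convention: energies are given in electronic energy at B3LYP-D3(BJ)/def2-SVP in the gas phase, unless something else is named, and a barrier is counted from the separated molecules.

I take the geometry's own level as my reference, where the calculation finds a barrier in electronic energy above the separated molecules at B3LYP-D3(BJ)/def2-SVP in the gas phase that comes to 12.4 kcal/mol. On the product side the same level yields a -37.7 kcal/mol reaction energy in electronic energy between the separate, relaxed molecules of the two sides at B3LYP-D3(BJ)/def2-SVP in the gas phase.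

Next I keep the name before the slash and swap only the basis set. That brings a barrier in electronic energy above the separated molecules at B3LYP-D3(BJ)/6-31G(d)//B3LYP-D3(BJ)/def2-SVP in the gas phase that comes to 12.6 kcal/mol. As for the shift, in electronic energy in the gas phase, the change from B3LYP-D3(BJ)/def2-SVP to B3LYP-D3(BJ)/6-31G(d)//B3LYP-D3(BJ)/def2-SVP moves the barrier, counted from the separated molecules, by 0.3 kcal/mol, which counts as about the same.

Now a level with a different name altogether. Here I get a barrier in electronic energy above the separated molecules at M06-2X/def2-TZVP//B3LYP-D3(BJ)/def2-SVP in the gas phase that comes to 20.5 kcal/mol. Against my reference, in electronic energy in the gas phase, the change from B3LYP-D3(BJ)/def2-SVP to M06-2X/def2-TZVP//B3LYP-D3(BJ)/def2-SVP raises the barrier, counted from the separated molecules, by 8.1 kcal/mol. Its value for the product side is a -36.7 kcal/mol reaction energy in electronic energy between the separate, relaxed molecules of the two sides at M06-2X/def2-TZVP//B3LYP-D3(BJ)/def2-SVP in the gas phase.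

One level remains. It returns a barrier in electronic energy above the separated molecules at ωB97X-D/6-311+G(d,p)//B3LYP-D3(BJ)/def2-SVP in the gas phase that comes to 19.3 kcal/mol. For the product side it has a -40.3 kcal/mol reaction energy in electronic energy between the separate, relaxed molecules of the two sides at ωB97X-D/6-311+G(d,p)//B3LYP-D3(BJ)/def2-SVP in the gas phase. Set against the reference, in electronic energy in the gas phase, the change from B3LYP-D3(BJ)/def2-SVP to ωB97X-D/6-311+G(d,p)//B3LYP-D3(BJ)/def2-SVP raises the barrier, counted from the separated molecules, by 7.0 kcal/mol.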